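`C[BH-:5](C)[O+:7]=[C:1](C)C1CCC1`

Two methyl groups and the hydrogen H5 sit on boron B5, and a methyl group and a cyclobutyl group sit on carbon C1, in the adduct on the left of `C[BH-:5](C)[O+:7]=[C:1](C)C1CCC1>>C[B:5](C)[O:7][C@@H:1](C)C1CCC1`. As drawn, from left to right, this step is a hydride shift from boron to carbon in the Lewis adduct of a borane and a carbonyl compound.

What joins the boron half of the reactant to the carbon half? Oxygen O7 does. It is bonded to B5 by a single bond and to C1 by a double bond, and it carries the formal positive charge. B5, with its four bonds, carries the formal negative charge. C1 has three neighbours as drawn: O7, a methyl carbon and a carbon of the cyclobutyl group.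

What does the ring add to the drawing? The cyclobutyl group is a saturated ring of four carbons, and none of its bonds is among those that change.

Which bonds change? The hydrogen passes from one neighbour of O7 to the other: the B5-H5 bond breaks and the H5-C1 bond forms. In the same step, C1-O7 drops to a single bond. B5-O7 is drawn as a single bond on both sides.

What is new in the product, `C[B:5](C)[O:7][C@@H:1](C)C1CCC1`? The new bond is H5-C1, and the formal charges are gone. C1 now bears the former H5, the methyl group, the cyclobutyl group and O7, and it is drawn as a stereocentre. B5 bears its two methyl groups and O7.

Barriers from the reactant at its lowest located minimum, in electronic energy, in the gas phase, on geometries optimised at B3LYP-D3(BJ)/def2-SVP. +0.3 kcal/mol: by so much this step's barrier moves from M06-2X/def2-TZVP, 11.9 kcal/mol, to ωB97M-V/def2-TZVP, 12.2 kcal/mol. The class's own record, 120 steps computed alike: a median move of 0.0 kcal/mol, eight of ten from -0.3 kcal/mol to +0.4 kcal/mol: this step lies inside that span. Between M06-2X/def2-TZVP and ωB97M-V/def2-TZVP the class's median move is small, 0.0 kcal/mol: on a next step of this class computed alike it is the allowance that counts: 0.4 kcal/mol around the barrier at M06-2X/def2-TZVP with the median added, as in eight of ten or more of these steps. For this step the sum is 11.9 kcal/mol and the barrier at ωB97M-V/def2-TZVP 12.2 kcal/mol: 0.3 kcal/mol apart, within the allowance; without the median added the miss is 0.3 kcal/mol; this step is one of the 120 steps counted.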